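Student: When someone quotes the barrier of this step, which number do they mean?

Tutor: Look first at the drawing: `Cl[Si:6]Cl.C[SiH:2](C)c1ccccc1F>>C[Si:2](C)(c1ccccc1F)[SiH:6](Cl)Cl`. On the left, Si6 carries two chlorine atoms and nothing else. Si2 carries two methyl groups, H2 and a benzene ring, and that ring has a fluorine on the carbon next to the point of attachment. Across the arrow, Si6-Si2 forms, Si6-H2 forms and Si2-H2 breaks. In the product, Si6 holds both chlorine atoms, the former H2 and Si2. As drawn, from left to right, this step is an insertion of a silylene into the Si-H bond of a hydrosilane.

Several things stay open at this point. How high is the saddle point between these two molecules? Does that height change with the level of theory? What does a surrounding medium do to it? And where does the path end?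

Every height needs a convention, so let us fix one: the level is ωB97M-V/def2-TZVP//B3LYP-D3(BJ)/def2-SVP in the gas phase, the energies are given in electronic energy and a barrier is counted from the separated molecules, unless something else is named. On that footing, the saddle point of this step has a barrier that comes to 14.3 kcal/mol in electronic energy above the separated molecules at ωB97M-V/def2-TZVP//B3LYP-D3(BJ)/def2-SVP in the gas phase. That is one answer to your question, and other correct answers stand beside it, all for one and the same saddle point.

Next comes the level of theory. Keeping the structures of the saddle point and of the minima on both sides as B3LYP-D3(BJ)/def2-SVP gave them, the barrier in electronic energy above the separated molecules in the gas phase is 13.2 kcal/mol at B3LYP-D3(BJ)/def2-SVP, 13.9 kcal/mol at B3LYP-D3(BJ)/6-31G(d), 14.3 kcal/mol at M06-2X/6-31G(d), 13.2 kcal/mol at ωB97X-D/6-311+G(d,p) and 14.3 kcal/mol at ωB97M-V/def2-TZVP. Now take one level at a time, starting where only the basis set differs. With B3LYP-D3(BJ)/def2-SVP as the reference, B3LYP-D3(BJ)/6-31G(d)//B3LYP-D3(BJ)/def2-SVP moves the barrier, counted from the separated molecules, by no more than 0.7 kcal/mol, in electronic energy in the gas phase: the two values count as about the same. Another comparison changes the functional as well: with B3LYP-D3(BJ)/def2-SVP as the reference, M06-2X/6-31G(d)//B3LYP-D3(BJ)/def2-SVP gives a barrier, counted from the separated molecules, that is 1.1 kcal/mol higher, in electronic energy in the gas phase. In the third comparison, from B3LYP-D3(BJ)/def2-SVP to ωB97X-D/6-311+G(d,p)//B3LYP-D3(BJ)/def2-SVP the barrier, counted from the separated molecules, moves by 0.0 kcal/mol: the two values count as about the same; both barriers are in electronic energy in the gas phase.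

The medium is the last thing to vary, and here each solvent comes in two continuum models. Take the first solvent. Going from the gas phase to a conductor-like polarizable continuum model of toluene at B3LYP-D3(BJ)/def2-SVP, in electronic energy, moves the barrier, counted from the separated molecules, by 0.8 kcal/mol: the two values count as about the same. Its second model gives this account: going from the gas phase to the SMD (solvation model based on density) continuum model of toluene at B3LYP-D3(BJ)/def2-SVP, in electronic energy, moves the barrier, counted from the separated molecules, by 0.5 kcal/mol: the two values count as about the same. Now take the other solvent. Going from the gas phase to a conductor-like polarizable continuum model of acetonitrile at B3LYP-D3(BJ)/def2-SVP, in electronic energy, lowers the barrier, counted from the separated molecules, by 1.5 kcal/mol. Its second model completes the pair: going from the gas phase to the SMD (solvation model based on density) continuum model of acetonitrile at B3LYP-D3(BJ)/def2-SVP, in electronic energy, lowers the barrier, counted from the separated molecules, by 1.6 kcal/mol.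

That leaves the question of where the step leads, from the two separate molecules to the single product with its new Si6-Si2 bond.

The step has a reaction energy that comes to -26.6 kcal/mol in electronic energy between the minima at the two ends of the path at ωB97M-V/def2-TZVP//B3LYP-D3(BJ)/def2-SVP in the gas phase. The path shows a reaction energy that comes to -24.8 kcal/mol in electronic energy between the minima at the two ends of the path at B3LYP-D3(BJ)/def2-SVP in the gas phase.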